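I start with what is drawn: `CCC[C:6]#[N+:9][S-:2].C[C:1](c1ncco1)=[O:3]>>CCC[C:6]1=[N:9][S:2][C@:1](C)(c2ncco2)[O:3]1`. I take the left side. One molecule is `CCC[C:6]#[N+:9][S-:2]`. C6 carries a propyl group and is triple-bonded to N9. N9 holds the formal positive charge, and S2 on N9 holds the formal negative charge. The other molecule is `C[C:1](c1ncco1)=[O:3]`. C1 carries a methyl group and a five-membered ring with one nitrogen and one oxygen in it. The ring atom bonded to C1 is the carbon between those two. C1 is double-bonded to O3, and O3 has no other neighbour.

Now the right side: `CCC[C:6]1=[N:9][S:2][C@:1](C)(c2ncco2)[O:3]1`. I pair the atoms. O3 is bonded to C6, so C6-O3 is a new bond. S2 is bonded to C1, so S2-C1 is a new bond. That makes two bonds that form. C6-N9 is drawn triple on the left and double on the right. O3-C1 drops to a single bond. The new ring in the drawing has five members.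

The step drawn here, read from left to right, is a 1,3-dipolar cycloaddition of a nitrile sulfide to a carbonyl group.

That settles the drawing. Three things stay open: the height of the barrier, the place of the transition state, and the progress of the bond changes there. I fix the convention for energies. Unless the sentence names something else, read every energy as electronic energy at B3LYP-D3(BJ)/def2-SVP in the gas phase and every barrier as measured from the complex of the two partners. I fix the one for bonds as well: the bond orders are of Wiberg's kind, in the IAO basis and the charges are IAO charges.

I take the two pairs that must join, C6 with O3 and S2 with C1.

The point at 2% of the stretch of the path in which the bonds change has an electronic energy at B3LYP-D3(BJ)/def2-SVP in the gas phase of 3.4 kcal/mol above the complex of the two partners, with 2.50 Å for C6-O3 (bond order 0.03), 2.94 Å for S2-C1 (0.08).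

Now the height. How high is the barrier? The calculation gives a barrier that comes to 11.7 kcal/mol above the complex of the two partners, in electronic energy at B3LYP-D3(BJ)/def2-SVP in the gas phase. Beside it stands a barrier that comes to 13.5 kcal/mol above the complex of the two partners, in electronic energy at ωB97M-V/def2-TZVP//B3LYP-D3(BJ)/def2-SVP in the gas phase.

Where does the transition state lie? 47% of the stretch of the path in which the bonds change lies before the transition state. How far have the bond changes come there? Judged by how far the bond changes have come at the transition state, 35% on average (under 40% early, over 60% late), the transition state is early; the per cent of the stretch says where it lies on the way, which is another measure. The path runs in one stage.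

I go on to C6-O3 and S2-C1 once more.

The point at 100% of the stretch of the path in which the bonds change has an electronic energy at B3LYP-D3(BJ)/def2-SVP in the gas phase of 13.8 kcal/mol below the complex of the two partners, with 1.38 Å for C6-O3 (bond order 1.00), 2.05 Å for S2-C1 (0.81). From the point at 100% of that stretch the energy has 3.6 kcal/mol yet to fall to the minimum at the product end of the path. The step comes out with a reaction energy that comes to -17.4 kcal/mol between the minima at the two ends of the path, in electronic energy at B3LYP-D3(BJ)/def2-SVP in the gas phase.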